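What happens in this step: `N#C[C:9]#[N+:8][N-:6]c1ccccc1.COC(=O)[C:3]#[N:7]>>COC(=O)[c:3]1[n:6](-c2ccccc2)[n:8][c:9](C#N)[n:7]1`?

Start with the bonds. Two have to form, C9-N7 and N6-C3, and none is drawn as breaking outright. C9-N8 and N7-C3 are both drawn as triple bonds in the reactants, and both end up inside the ring of the product. That product is a five-membered ring.

As drawn, from left to right, this step is a 1,3-dipolar cycloaddition of a nitrile imine to a cyano group.

Partner A is `N#C[C:9]#[N+:8][N-:6]c1ccccc1`, which bears N6, N8 and C9, and partner B is `COC(=O)[C:3]#[N:7]`, which bears C3 and N7. Now look at what sits on the reacting atoms: C9 carries a cyano group, N6 a phenyl ring and C3 the ester group.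

That leaves some open questions. How long are the new bonds at the transition state, how far have they come, and what does the climb cost?

For the geometry, the optimised structure has 2.09 Å for C9-N7 and 2.31 Å for N6-C3 at the transition state. For comparison, the product has a C9-N7 distance of 1.36 Å at the product end of the path and an N6-C3 distance of 1.37 Å.

To judge progress we need bond orders, and the bond orders are of Wiberg's kind, in the IAO basis, at B3LYP-D3(BJ)/def2-SVP. The new bonds appear as C9-N7 with a bond order of 0.29 at the transition state and N6-C3 with a bond order of 0.18. The two drawn triple bonds appear as C9-N8 with a bond order of 1.94 and N7-C3 with a bond order of 2.62. On average the two forming bonds stand at 18% of their change in bond order, and this is an early transition state.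

Does the change come in one go or in parts? In the calculation, along the path the bonds change in one stage.

Next come the energies, and here the level is ωB97M-V/def2-TZVP//B3LYP-D3(BJ)/def2-SVP in the gas phase, energies are told in electronic energy and a barrier is measured from the complex of the two partners, save where something else is named. Each partner has to bend into its transition-state shape, and that has a price. Here, the electronic distortion energy of partner B at B3LYP-D3(BJ)/def2-SVP in the gas phase, 1.8 kcal/mol, is smaller than that of partner A, 13.8 kcal/mol. Against that price stands an electronic interaction energy of -14.5 kcal/mol between the two distorted partners at the transition state at B3LYP-D3(BJ)/def2-SVP in the gas phase.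

Which pairing of frontier orbitals lies closer? The computed answer is that the gap from the HOMO of partner A to the LUMO of partner B at B3LYP-D3(BJ)/def2-SVP, 4.2 eV, is smaller than the gap from the HOMO of partner B to the LUMO of partner A at B3LYP-D3(BJ)/def2-SVP, 6.4 eV.

How high is the step itself? The calculation gives a barrier that comes to 10.8 kcal/mol above the complex of the two partners, in electronic energy at ωB97M-V/def2-TZVP//B3LYP-D3(BJ)/def2-SVP in the gas phase.

And where does the step end? The path closes with a -80.7 kcal/mol reaction energy between the minima at the two ends of the path, in electronic energy at ωB97M-V/def2-TZVP//B3LYP-D3(BJ)/def2-SVP in the gas phase.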